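`O=[S@@:6]1[CH2:7][CH:1]=[CH:2][CH2:5][O:4]1>>O=[S:6]=[O:4].[CH2:7]=[CH:1][CH:2]=[CH2:5]`

`O=[S@:6]1[CH2:7][C:1](c2cccc(Cl)c2)=[CH:2][CH2:5][O:4]1>>O=[S:6]=[O:4].Clc1cccc([C:1](=[CH2:7])[CH:2]=[CH2:5])c1`

Each of the two reactions drawn here, read from left to right, is a retro-hetero-Diels-Alder loss of sulfur dioxide from a sultine to a diene.

Both reactions start from the same six-membered ring and break it apart the same way. Going round, the ring holds sulfur S6, the methylene carbon C7, the alkene carbons C1 and C2, the methylene carbon C5 and oxygen O4, which is bonded to S6. S6 also carries a second oxygen, doubly bonded and outside the ring; that oxygen has no label. In the hydrogen member and the 3-chlorophenyl member alike, two bonds break: C7-S6 and C5-O4. No two atoms that start apart end up bonded. C7-C1 rises to a double bond, C2-C5 rises to a double bond, C1-C2 drops to a single bond, and O4-S6 rises to a double bond. The one change between the members is the group on C1: a hydrogen atom in the hydrogen member, a 3-chlorophenyl ring in the 3-chlorophenyl member. C1 is an end of neither breaking bond, and it stands next to C7, one end of the breaking C7-S6 bond. The chlorine sits meta on the aryl ring. The products are sulfur dioxide, made of S6, O4 and the unlabelled oxygen, and a diene with the chain C7, C1, C2, C5, which carries the 3-chlorophenyl group on C1 in the 3-chlorophenyl member.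

Both kinds of energy are computed on one set of geometries, optimised at B3LYP-D3(BJ)/def2-SVP, with the harmonic frequencies from there; either member's barrier starts from the reactant at its lowest located minimum; the numbers compared are barriers at B3LYP-D3(BJ)/def2-SVP in the gas phase; a gap is called only where it is larger than 1.0 kcal/mol; 298.15 K and 1 atm, ideal gas, are the conditions of the free energies.

The hydrogen member's barrier stands at 21.5 kcal/mol and the 3-chlorophenyl member's at 19.0 kcal/mol in electronic energy: the two lie 2.5 kcal/mol apart, and the 3-chlorophenyl member has the lower barrier.

In free energy, the hydrogen member has a barrier of 19.5 kcal/mol and the 3-chlorophenyl member one of 17.5 kcal/mol, a gap of 2.0 kcal/mol with the 3-chlorophenyl member as the lower.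

The hydrogen member's barrier moves by -2.0 kcal/mol from electronic energy to free energy, the 3-chlorophenyl member's by -1.5 kcal/mol; with its sign, as the 3-chlorophenyl member's barrier less the hydrogen member's, the gap reads -2.5 kcal/mol and then -2.0 kcal/mol: a move of 0.5 kcal/mol.

Among 240 counted pairs that 221 reactions of the class form, a single barrier moves by a median of 2.0 kcal/mol, the gap of a pair by a median of 0.3 kcal/mol, signs left aside; eight of ten gaps stay within 0.6 kcal/mol; where the gap is called in electronic energy, in 117 pairs, the order holds in free energy in 109, turns in none and is too close to call in 8; this pair is among those counted.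

Turning to a further pair of the class, what the gap is in electronic energy serves as the estimate in free energy, and eight of ten stay within 0.6 kcal/mol of that; against a gap's 0.3 kcal/mol, a barrier's own median move is 2.0 kcal/mol: twice as much or more; what is counted is what the change of the kind of energy does to a pair's gap, not the error of the harmonic treatment.

Worked on this pair: a move of 0.5 kcal/mol, within the allowance of 0.6 kcal/mol; the pair's order holds: the 3-chlorophenyl member has the lower barrier in electronic energy and in free energy.

How often such an estimate holds was counted on some computed cases of the class; for further cases it may hold less often.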